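`COCc1ccc([C:8]#[N+:9][S-:1])cc1.Cl[C:3]#[CH:5]`

Question: which atoms of these two molecules are joined in this step, and where does its barrier stand within its class?

A benzene ring sits on C8 of `COCc1ccc([C:8]#[N+:9][S-:1])cc1`, and the para position of that ring carries a methoxymethyl group. Next to C8 stands N9, joined to C8 by a triple bond and carrying the formal positive charge; S1, bonded to N9, carries the formal negative charge and has no other partner. In `Cl[C:3]#[CH:5]`, chlorine sits on C3 and hydrogen on C5, with a triple bond between these two carbons. The product is `COCc1ccc(-[c:8]2[n:9][s:1][cH:5][c:3]2Cl)cc1`. The step drawn here, read from left to right, is a 1,3-dipolar cycloaddition of a nitrile sulfide to an alkyne.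

Two bonds form. The two ends of the alkyne differ, and the drawing pairs them in one particular way: C8-C3 joins the carbon bearing the benzene ring to the carbon bearing chlorine, and S1-C5 joins sulfur to the carbon bearing hydrogen. Both new bonds belong to a five-membered ring in the product, which holds C8, N9, S1, C5 and C3. C8-N9 and C3-C5, each drawn triple on the left, are bonds of that ring on the right, and neither stays triple. Both formal charges of the first molecule are gone from the product.

Barriers are heights above the separated molecules; the barriers told here are electronic energies, all at B3LYP-D3(BJ)/def2-SVP; a solvent model enters by single points alone, on the geometries optimised in the gas phase. This step's barrier is 8.5 kcal/mol in the gas phase and 9.7 kcal/mol in a conductor-like polarizable continuum model of toluene, a shift of +1.2 kcal/mol with the change of medium. Taking the 413 counted steps of the class together, the shift of the barrier has +1.3 kcal/mol as its median and +1.0 kcal/mol to +2.0 kcal/mol as the span of eight in ten; this step belongs to those counted and lies within that span. For a further step that belongs to this class, the class's rule gives that step's barrier in the conductor-like model of toluene as the one in the gas phase plus 1.3 kcal/mol, the margin being 0.7 kcal/mol (so far does the span reach from its median); that margin is on the change of medium alone; at 0.7 kcal/mol the margin is over half of the median's 1.3 kcal/mol: the rule says which way the barrier shifts rather than how far. On the present step 8.5 kcal/mol plus 1.3 kcal/mol comes out at 9.8 kcal/mol; in the conductor-like model of toluene the calculation finds 9.7 kcal/mol; the gap, 0.1 kcal/mol, lies inside the margin; without the 1.3 kcal/mol of the rule the gap is 1.2 kcal/mol.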